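Start with the drawn structures. In `C=[C:1](O)[NH2:4]`, C1 carries three things: a terminal methylene group through a double bond, a hydroxyl group, and the amino nitrogen N4. The other molecule, `[C-:2]#[O+:9]`, is only C2 and O9, drawn with a formal negative charge on C2 and a formal positive charge on O9. In the product `C=[C:1](O)[C:2](=[O:9])[NH2:4]` C2 stands between C1 and N4. What has to happen is then plain to read: C2-C1 forms, C2-N4 forms, and C1-N4 breaks, all in the same step. At the saddle point C1, C2 and N4 make a ring of three reacting atoms, and O9 is attached to C2 outside that ring.

What has to be fixed ahead of any energy? The convention: barriers are counted from the separated molecules; unless something else is named they are given in electronic energy, in the gas phase, at B3LYP-D3(BJ)/def2-SVP. The saddle point and the minima on both sides were optimised at that level, and every other level is a single point on those structures.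

How high is the barrier, and how does the number read at each of the levels applied? Here, keeping the structures of the saddle point and of the minima on both sides as B3LYP-D3(BJ)/def2-SVP gave them, the barrier in electronic energy above the separated molecules in the gas phase is 65.0 kcal/mol at B3LYP-D3(BJ)/def2-SVP, 67.8 kcal/mol at B3LYP/def2-SVP and 75.7 kcal/mol at M06-2X/def2-TZVP.

Two of these levels differ only in the dispersion term. What does that term do to this barrier? The calculation separates it out: at B3LYP-D3(BJ)/def2-SVP, in electronic energy, the D3(BJ) dispersion term lowers the barrier, counted from the separated molecules, by 2.8 kcal/mol.

What remains to be asked is the shift for the third level against the geometry's own. For this saddle point, set against B3LYP-D3(BJ)/def2-SVP, M06-2X/def2-TZVP//B3LYP-D3(BJ)/def2-SVP raises the barrier, counted from the separated molecules, by 10.7 kcal/mol, both in electronic energy in the gas phase.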